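The reaction `c1ccc([C:6]#[N+:3][S-:1])cc1.c1cc([C:9]#[CH:2])co1>>c1ccc(-[c:6]2[n:3][s:1][cH:2][c:9]2-c2ccoc2)cc1` brings together two molecules that each carry a ring on a reacting carbon. A phenyl ring sits on C6, next to N3, and a furan ring sits on C9, while C2 bears a hydrogen atom and S1 stands at the end of its chain with no substituent. The step drawn here, read from left to right, is a 1,3-dipolar cycloaddition of a nitrile sulfide to an alkyne. Partner A is `[S-:1][N+:3]#[C:6]c1ccccc1`, which bears S1, N3 and C6, and partner B is `[CH:2]#[C:9]c1ccoc1`, which bears C2 and C9. C6, N3 and S1 are linked in a row in partner A, with a formal positive charge on N3 and a formal negative charge on S1. C6-N3 is drawn as a triple bond, and C9-C2 is drawn as a triple bond too. Two bonds form, C6-C9 and S1-C2. The product as drawn holds a five-membered ring with one sulfur atom and one nitrogen atom, and it keeps the phenyl ring and the furan ring as substituents.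

What should the saddle point look like, and how high should it stand? The forecaster reasoned that a high-lying dipole with a small orbital gap to the alkyne would keep the barrier low. It reasoned that a large soft sulfur atom would leave S1-C2 long at the saddle point and that C6-C9 would sit shorter. The forecaster expected S1-C2 to be further along than C6-C9 when judged by bond order. It reasoned that C2 would be the more electron-rich alkyne carbon and that C9 would have to approach C6 while bearing its furan ring.

The optimised saddle point has a single imaginary frequency of 397i cm-1, and of the stretching of the two forming bonds in the imaginary mode, C6-C9 makes up 73%. Its geometry shows lengths of 2.39 Å for C6-C9 and 2.52 Å for S1-C2 at the transition state. The forecast of 2.32 Å for C6-C9 was 0.07 Å too short, which counts as a hit. The forecast of 2.48 Å for S1-C2 was 0.04 Å too short, which counts as a hit. Next comes the degree of bonding, and here by bond order is meant the Wiberg bond order in the IAO basis, by charge the IAO charge, at B3LYP-D3(BJ)/def2-SVP. The two new contacts carry a bond order of 0.21 for C6-C9 at the transition state and a bond order of 0.32 for S1-C2. How far has each bond come? C6-C9 has covered 18% of the way to its product bond order, and S1-C2 has covered 26% of the way to its product bond order. The blind forecast that S1-C2 would be further along than C6-C9 at the transition state has the numbers leaning in its favour: they put S1-C2 ahead, though not by enough on every measure for a firm call. The two bonds drawn triple in the partners stand at a bond order of 2.17 for C6-N3 at the transition state and a bond order of 2.51 for C9-C2. Where on the path does this structure lie? Along the path the bonds change in one stage, and on average the two forming bonds stand at 22% of their change in bond order at the transition state. The transition state is early.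

Which partner gives up charge on the way there? Partner A has given up 0.09 e of charge at the transition state, and partner B has taken up 0.09 e of charge at the transition state. For the sulfur atom, the path runs from S1 with a charge of -0.11 e at the reactant end of the path to S1 with a charge of 0.07 e at the transition state.

Energies come next. Energies are given in electronic energy at PBE0-D3(BJ)/def2-TZVP//B3LYP-D3(BJ)/def2-SVP in the gas phase and a barrier is counted from the complex of the two partners, unless something else is named. What does it take to bend each partner into this shape? The electronic distortion energy of partner B at B3LYP-D3(BJ)/def2-SVP in the gas phase, 10.2 kcal/mol, is smaller than that of partner A, 15.4 kcal/mol. Set against that cost stands an electronic interaction energy of -18.1 kcal/mol between the two distorted partners at the transition state at B3LYP-D3(BJ)/def2-SVP in the gas phase. How high is the saddle point? The calculation gives a barrier that comes to 14.9 kcal/mol above the complex of the two partners, in electronic energy at PBE0-D3(BJ)/def2-TZVP//B3LYP-D3(BJ)/def2-SVP in the gas phase. The blind forecast of 12.0 kcal/mol for the barrier in electronic energy above the complex of the two partners at PBE0-D3(BJ)/def2-TZVP//B3LYP-D3(BJ)/def2-SVP in the gas phase was 2.9 kcal/mol too low. Where does the step end? Past the saddle point comes a reaction energy of -80.9 kcal/mol between the minima at the two ends of the path, in electronic energy at PBE0-D3(BJ)/def2-TZVP//B3LYP-D3(BJ)/def2-SVP in the gas phase.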